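A: Here is the whole molecule: `c1c(C)c([CH2:8][N:4]2[C@@H:6]([CH:3]3CCCCC3)[C@@H:9]([O:7][C@H](CO)c3cc(Cl)cc(Cl)c3)[CH2:5][CH2:2][CH2:1]2)ccc1C(O)=O`. Start at the benzoic acid end, where the carboxylic acid sits para to the benzylic carbon C8 and a methyl group sits ortho to it.

B: From C8 the chain reaches N4, the nitrogen of a saturated ring, and going round gives N4-C1-C2-C5-C9-C6 and back to N4.

A: C9 bears O7, an ether oxygen leading to a stereogenic carbon that holds a hydroxymethyl arm and a dichlorophenyl ring. C6 bears C3, the attachment carbon of a cyclohexyl ring.

B: The moving part is that nitrogen ring, C1-C2-C5-C9-C6-N4. The motion is a piperidine ring leaving its chair.

A: O7 on C9 is equatorial, C3 on C6 is axial and C8 on N4 is axial in the starting chair. A chair with an axial group need not be the lower of the ring's two chairs.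

B: From the chair the ring goes over to a twist-boat. Both energies and geometries stem from a neural network potential named OrbMol v2.

A: The forecaster began from an unsubstituted piperidine, with its familiar climb to the pass and its twist-boat some way above the chair, and judged this starting chair already strained, with both values set to fall. It saw the cyclohexyl on C6 pressing across the ring on the axial hydrogens at C1 and C5, and the benzyl on N4 pressing on those at C2 and C9, on opposite faces and out of direct contact. O7 counted for little, being equatorial and gauche to the cyclohexyl. Twisting the ring, it reasoned, would swing C3 and C8 outward to pseudo-equatorial positions and relieve much of that strain, at the price of bringing those groups nearer each other and O7 nearer C3. Nitrogen could also flatten a little and soften the pass, while the hydroxymethyl arm, with a weak hydrogen bond available in either form, was given little net effect. It therefore took a good part off the usual end-minus-start value. The barrier, it judged, would fall less, as eclipsing remained at the pass and the substituents had to swing past each other.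

B: Now the calculation. The potential approximates ωB97M-V/def2-TZVPD.

A: What does the ring look like at the top of the climb?

B: The total pucker of the ring reads 0.58 Å at the saddle point, against 0.56 Å in the chair and 0.77 Å in the twist-boat. The sum of the three bond angles at N4 reads 346° at the transition state, against about 340° in the chair and about 335° in the twist-boat.

A: And the energies?

B: The measure is gas-phase electronic energy, from the starting minimum. The ring faces a climb of 9.8 kcal/mol to the saddle point. The path started from one starting conformer.

A: For the barrier the guess stood at 9.0 kcal/mol, 0.8 kcal/mol too low.

B: Counted from the start, the final form is 4.6 kcal/mol higher. From the twist-boat, the ring meets a barrier of 5.2 kcal/mol for the way back.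

A: On end minus start the forecaster said 3.5 kcal/mol, which is 1.1 kcal/mol too low.

B: Other ways out of this chair, and the other chair, were not computed.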